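`CC(=O)/[CH:5]=[N+:8](/C)[O-:2].COC[CH:7]=[CH2:3]`

Which number is the barrier of this step, when the same saddle point gets quoted with several values?

Two bonds have to be made, C5-C3 and O2-C7, in `CC(=O)/[CH:5]=[N+:8](/C)[O-:2].COC[CH:7]=[CH2:3]>>COC[C@@H:7]1[O:2][N:8](C)[C@H:5](C(C)=O)[CH2:3]1`. In the same step C5-N8 drops to a single bond and C3-C7 drops to a single bond. As drawn, from left to right, this step is a 1,3-dipolar cycloaddition of a nitrone to an alkene. The ring of the product `COC[C@H:7]1[CH2:3][C@@H:5](C(C)=O)[N:8](C)[O:2]1` has five atoms: C7, O2, N8, C5 and C3. The saddle point between the two ends of the path is exo, with the acetyl carbonyl group s-trans to the reacting C5-N8 double bond.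

Let us take your question apart, patiently. How high does this saddle point stand? What becomes of that height as we go from one kind of energy to the next? And from which starting point do we count it?

We need a convention before any number. Throughout, energies are given in electronic energy at ωB97M-V/def2-TZVP//B3LYP-D3(BJ)/def2-SVP in the gas phase and a barrier is counted from the separated molecules, unless something else is named. On that convention, the step has an 11.8 kcal/mol barrier above the separated molecules, in electronic energy at ωB97M-V/def2-TZVP//B3LYP-D3(BJ)/def2-SVP in the gas phase.

Now let us walk through the kinds of energy, one at a time. Zero-point energy is the vibrational energy that a molecule keeps even in its lowest state. With that term included, the step shows a 13.3 kcal/mol barrier above the separated molecules, in electronic energy with zero-point energy at ωB97M-V/def2-TZVP//B3LYP-D3(BJ)/def2-SVP in the gas phase. Enthalpy is the next kind, and for it the step has a 12.7 kcal/mol barrier above the separated molecules, in enthalpy at ωB97M-V/def2-TZVP//B3LYP-D3(BJ)/def2-SVP in the gas phase. Then comes free energy, with a 26.2 kcal/mol barrier above the separated molecules, in free energy (harmonic, 1 atm) at ωB97M-V/def2-TZVP//B3LYP-D3(BJ)/def2-SVP in the gas phase. Treating the low modes apart brings us to a 26.8 kcal/mol barrier above the separated molecules, in free energy (low modes after Grimme, 1 atm) at ωB97M-V/def2-TZVP//B3LYP-D3(BJ)/def2-SVP in the gas phase. The standard state is the last setting to turn: it gives a 24.3 kcal/mol barrier above the separated molecules, in free energy (harmonic, 1 M) at ωB97M-V/def2-TZVP//B3LYP-D3(BJ)/def2-SVP in the gas phase, and with the low modes treated apart, a 24.9 kcal/mol barrier above the separated molecules, in free energy (low modes after Grimme, 1 M) at ωB97M-V/def2-TZVP//B3LYP-D3(BJ)/def2-SVP in the gas phase.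

That leaves the starting point of the count. The two partners also form a complex, the minimum at the reactant end of the path, and that minimum is a zero of its own. From there the step has a 16.2 kcal/mol barrier above the complex of the two partners, in electronic energy at ωB97M-V/def2-TZVP//B3LYP-D3(BJ)/def2-SVP in the gas phase. Beside it stands a 21.9 kcal/mol barrier above the complex of the two partners, in free energy (harmonic, 1 atm) at ωB97M-V/def2-TZVP//B3LYP-D3(BJ)/def2-SVP in the gas phase.

How far apart do the two zeros lie? Counted from the complex of the two partners the barrier in electronic energy at B3LYP-D3(BJ)/def2-SVP in the gas phase is 5.9 kcal/mol higher than counted from the separated molecules. The depth of the complex is no sharp number here: in a double-zeta basis close partners borrow each other's basis functions, and that lowers both the complex and the transition state by a few kcal/mol against the separated molecules.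

Where does the step lead, then? The path has a -23.0 kcal/mol reaction energy between the minima at the two ends of the path, in electronic energy at B3LYP-D3(BJ)/def2-SVP in the gas phase. The step has a -30.0 kcal/mol reaction energy between the minima at the two ends of the path, in electronic energy at ωB97M-V/def2-TZVP//B3LYP-D3(BJ)/def2-SVP in the gas phase.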